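What does `C=C(CC)COC#N` do on its way to `C=C(CC)CN=C=O`, and how high is the climb?

Let us begin with the drawing, because a lot can be read off it: `CC[C:4](=[CH2:2])[CH2:7][O:9][C:3]#[N:6]>>CC[C:4]([CH2:2][N:6]=[C:3]=[O:9])=[CH2:7]`. C7 is a methylene carbon that carries the oxygen O9. O9 carries C3, and C3 is triply bonded to the terminal nitrogen N6. On its other side C7 is attached to C4, which bears the ethyl group and is double-bonded to the methylene end C2. The ethyl group therefore sits on the central alkene carbon, next to both C7 and C2.

Comparing the two sides, N6-C2 forms and O9-C7 breaks. In the same step C4-C2 drops to a single bond, C7-C4 rises to a double bond, C3-N6 drops from a triple to a double bond, and C3-O9 gains double-bond character. At the transition state the reacting atoms form a ring of six atoms. As drawn, from left to right, this step is a [3,3]-sigmatropic rearrangement of an allylic cyanate or thiocyanate to an isocyanate or isothiocyanate.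

From these structures one would expect a single cyclic transition state and no intermediate, so the path should run in one stage. The forecaster reasoned that the oxygen-carbon-nitrogen unit could carry negative charge. The forecaster reasoned that the cyanate group would therefore be a good leaving partner, and that N6 would be nucleophilic enough to close onto C2. It expected the breaking of O9-C7 to run ahead of the formation of N6-C2. The forecaster judged the cumulated isocyanate unit to be considerably more stable than the cyanate. With so downhill a step, the transition state should lie early, close to the reactant geometry. The forecaster reasoned that such a rearrangement would run readily near ambient conditions, and it inferred the height of the barrier from that.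

Now we walk along the path. The setting, unless another is named: electronic energy, B3LYP-D3(BJ)/def2-SVP, the gas phase, with a barrier measured from the minimum at the reactant end of the path. By bond order is meant the Wiberg bond order in the IAO basis, by charge the IAO charge. Keep your eye on N6-C2 and O9-C7: at 3% of the stretch of the path in which the bonds change, the electronic energy at B3LYP-D3(BJ)/def2-SVP in the gas phase is 7.0 kcal/mol above the minimum at the reactant end of the path, with N6-C2 at 2.75 Å (bond order 0.03), O9-C7 at 1.57 Å (0.76).

Where does the transition state lie? The transition state comes at 33% of the stretch of the path in which the bonds change. The blind forecast that the transition state would be early holds: early or late is judged here by the bond orders: on average the two forming and breaking bonds have come 39% of their way at the transition state (early under 40%, late over 60%), which makes it early; the place on the way, in per cent of the stretch, is a second measure.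

The shape of the path comes next. The blind forecast that the path would run in one stage holds: the path runs in one stage.

And do the two bonds change together or one after the other? The forecast that O9-C7 would change before N6-C2 along the path holds: along the path O9-C7 changes before N6-C2. O9-C7 reaches half of its change at 28% of the stretch of the path in which the bonds change, and N6-C2 reaches half of its change at 62% of that stretch.

How high is the climb? The calculation gives a 19.5 kcal/mol barrier at ωB97M-V/def2-TZVP//B3LYP-D3(BJ)/def2-SVP in the gas phase, in electronic energy, above the minimum at the reactant end of the path. The path's own figure is a 15.3 kcal/mol barrier at B3LYP-D3(BJ)/def2-SVP in the gas phase, in electronic energy, above the minimum at the reactant end of the path. The blind forecast of 23.0 kcal/mol for the barrier in electronic energy above the minimum at the reactant end of the path at B3LYP-D3(BJ)/def2-SVP in the gas phase was 7.7 kcal/mol too high.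

Now look at N6-C2 and O9-C7 once more: at 98% of the stretch of the path in which the bonds change, the electronic energy at B3LYP-D3(BJ)/def2-SVP in the gas phase is 16.1 kcal/mol below the minimum at the reactant end of the path, with N6-C2 at 1.52 Å (bond order 0.88), O9-C7 at 2.73 Å (0.01). The point at 98% of that stretch is not the path's end: its energy stands 13.8 kcal/mol above the minimum at the product end of the path. The step has a reaction energy of -29.9 kcal/mol at B3LYP-D3(BJ)/def2-SVP in the gas phase, in electronic energy, between the minima at the two ends of the path.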